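Here is the substrate and what it becomes: `c1cc(-[c:5]2[cH:1][cH:9][c:4]([O:11][CH2:6][CH:10]=[CH2:7])[cH:2][cH:13]2)ccn1>>c1cc([C:5]2=[CH:1][C@H:9]([CH2:7][CH:10]=[CH2:6])[C:4](=[O:11])[CH:2]=[CH:13]2)ccn1`. On the left, ring carbon C4 carries the ether oxygen O11, and O11 carries the allyl chain: C6 is the methylene end on oxygen, C10 the middle carbon and C7 the terminal alkene carbon. C4 has two ring neighbours, C9 and C2, and each bears a hydrogen. Across the ring from C4, on C5, hangs a pyridine ring, attached through the carbon opposite its nitrogen. That pyridine ring is drawn alike on both sides. On the right, O11 is a ketone oxygen on C4, C9 is a saturated carbon that holds a hydrogen and the allyl chain, and the chain is attached through C7, the carbon that was its far end on the left.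

The step drawn here, read from left to right, is a Claisen-type [3,3]-sigmatropic rearrangement of an allyl vinyl or allyl aryl ether, sulfide or amine.

Two bonds are at stake in the drawing: C9-C7 forms and O11-C6 breaks. Around them the drawn bonds shift too. C4-O11 rises to a double bond, and so does C6-C10, while C10-C7 drops to a single bond. In the ring, C9-C4 and C9-C1 drop to single bonds, and C1-C5 and C13-C2 rise to double bonds.

For the numbers, unless something else is named, an energy here is an electronic energy at B3LYP-D3(BJ)/def2-SVP in the gas phase and a barrier is counted from the minimum at the reactant end of the path. As for the bonds, the bond orders are of Wiberg's kind, in the IAO basis.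

Look at C9-C7 and O11-C6, the forming bond and the breaking bond. At 4% of the stretch of the path in which the bonds change, the electronic energy at B3LYP-D3(BJ)/def2-SVP in the gas phase is 13.5 kcal/mol above the minimum at the reactant end of the path, with C9-C7 at 2.62 Å (bond order 0.05), O11-C6 at 1.52 Å (0.86).

Where does the transition state lie? The transition state comes at 54% of the stretch of the path in which the bonds change. The climb to it comes out as a 34.5 kcal/mol barrier in electronic energy above the minimum at the reactant end of the path at B3LYP-D3(BJ)/def2-SVP in the gas phase. Beside it stands a 40.3 kcal/mol barrier in electronic energy above the minimum at the reactant end of the path at ωB97M-V/def2-TZVP//B3LYP-D3(BJ)/def2-SVP in the gas phase.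

How far have the two bonds got at that saddle point? The two forming and breaking bonds have made 55% of their change in bond order at the transition state, on average: by that measure (under 40% early, over 60% late) it is central; where it lies on the way, in per cent of the stretch, is another measure.

Do the two bonds change together or one after the other? Along the path O11-C6 changes before C9-C7. In figures, O11-C6 has made half of its change by 38% of the stretch of the path in which the bonds change, and C9-C7 has made half of its change by 63% of that stretch. Along the path the bonds change in one stage.

Look again at C9-C7 and O11-C6. At 74% of the stretch of the path in which the bonds change, the electronic energy at B3LYP-D3(BJ)/def2-SVP in the gas phase is 31.1 kcal/mol above the minimum at the reactant end of the path, with C9-C7 at 1.98 Å (bond order 0.61), O11-C6 at 2.34 Å (0.12).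

From the point at 74% of that stretch the energy has 17.7 kcal/mol yet to fall to the minimum at the product end of the path. The step has a reaction energy that comes to 13.4 kcal/mol in electronic energy between the minima at the two ends of the path at B3LYP-D3(BJ)/def2-SVP in the gas phase.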